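Let us put the step on the board: `C[N:6]=[N+:7]=[N-:1].CS(=O)(=O)[C:4]#[N:8]>>CS(=O)(=O)[c:4]1[n:6](C)[n:7][n:1][n:8]1`. Two bonds have to be made, N6-C4 and N1-N8, and as drawn no bond has to break. N6 is the azide nitrogen that carries the methyl group, and N1 is the terminal nitrogen at the other end of the azide. On the other partner, C4 carries the methylsulfonyl group and N8 is the nitrogen of the cyano group. Each end of the azide meets one end of the cyano group, so a ring closes: the drawn product `Cn1nnnc1S(C)(=O)=O` has a five-membered ring of one carbon and four nitrogens, with the methyl group on a ring nitrogen and the methylsulfonyl group on the ring carbon. As drawn, from left to right, this step is a 1,3-dipolar cycloaddition of an organic azide to a nitrile.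

Now to the energies of this step. We have one set of geometries: the saddle point and the minima on both sides are optimised at B3LYP-D3(BJ)/def2-SVP, and every other level we look at is a single point on those structures. That leaves us with questions for the board. What does the dispersion term do to this barrier? What does a move to ωB97X-D/6-311+G(d,p) do to it? And how high does the barrier stand at each level? The level is B3LYP-D3(BJ)/def2-SVP in the gas phase and the energies are given in electronic energy, unless something else is named; a barrier is counted from the separated molecules.

We take the shifts in turn, beginning with the dispersion term. At B3LYP-D3(BJ)/def2-SVP, in electronic energy, the D3(BJ) dispersion term lowers the barrier, counted from the separated molecules, by 6.3 kcal/mol. Now we change functional and basis set at once. Going from B3LYP-D3(BJ)/def2-SVP to ωB97X-D/6-311+G(d,p)//B3LYP-D3(BJ)/def2-SVP, in electronic energy in the gas phase, raises the barrier, counted from the separated molecules, by 6.1 kcal/mol. Next we write the barriers themselves under those shifts. In the calculation, on the geometries optimised at B3LYP-D3(BJ)/def2-SVP, the saddle point's and those of the minima on both sides, the barrier in electronic energy above the separated molecules in the gas phase comes to 6.2 kcal/mol at B3LYP-D3(BJ)/def2-SVP, 12.5 kcal/mol at B3LYP/def2-SVP and 12.3 kcal/mol at ωB97X-D/6-311+G(d,p).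

That leaves the other end of the path, the relaxed product against the relaxed reactants. The calculation gives a -43.8 kcal/mol reaction energy in electronic energy between the separate, relaxed molecules of the two sides at B3LYP-D3(BJ)/def2-SVP in the gas phase. Beside it we write a -37.4 kcal/mol reaction energy in electronic energy between the separate, relaxed molecules of the two sides at B3LYP/def2-SVP//B3LYP-D3(BJ)/def2-SVP in the gas phase. The last line on the board carries a -45.0 kcal/mol reaction energy in electronic energy between the separate, relaxed molecules of the two sides at ωB97X-D/6-311+G(d,p)//B3LYP-D3(BJ)/def2-SVP in the gas phase.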